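Start at the far end of `CNCc1c[n:7](S(=O)(c2cccnc2)=[O:8])[c:2](-[c:1]2[cH:3]ccn[c:6]2F)[c:4]1C`, compound P, with the nitrogen that carries a methyl group. From there a methylene leads you onto the pyrrole, past ring nitrogen N7 with its sulfonyl arm and the pyridine at the tip of that arm, and along to C2, where the bond C2-C1 reaches a fluorinated pyridine ring. Behind the coordinates and energies stands the neural network potential OrbMol v2. Now take `C=CC(=O)Nc1c[cH:14][c:15](-[n:11]2[n:9]c(C)c(-c3c(C)ccc4[nH]ncc34)[c:12]2[CH3:13])[c:16](F)c1`, compound Q, from its acrylamide end: the amide nitrogen sits on a benzene ring, and straight across that ring C15 holds N11 of a pyrazole, which in turn carries an indazole with a methyl group of its own. In each the step is a biaryl-type turn through the plane. Both moving bonds link an aromatic ring with a nitrogen in it to a fluorinated aromatic ring, but in P the pyrrole meets the pyridine carbon to carbon, while in Q the bond N11-C15 runs from a pyrazole nitrogen to a benzene carbon.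

Take compound P first. Next to the axis of compound P, N7 bears a sulfonyl group, C4 bears a methyl group, C6 bears a fluorine and C3 bears a hydrogen. At the saddle point N7 of compound P faces C3 and C4 faces C6. The twist about C2-C1 of compound P is about 60° in the first minimum, 6° at the saddle point and about 60° in the second minimum. Where N7 of compound P passes C3, O8···H3 closes to 1.97 Å at the saddle. Barriers start from the first minimum, as gas-phase electronic energy. The turn costs a 19.1 kcal/mol barrier for compound P. Each barrier comes from one starting conformer only. The step of compound P ends 1.7 kcal/mol above its start. The potential aims to copy ωB97M-V in def2-TZVPD.

Now walk back to the pyrazole and benzene rings of the other drawing. Of the four atoms beside the axis of compound Q, N9 is bare, C12 bears a methyl group, C14 bears a hydrogen and C16 bears a fluorine. In the flat form of compound Q C12 lines up with C14, and N9 with C16. The twist of one ring against the other of compound Q moves from about 55° through 1° at the saddle to about 60°. At the transition state, where C12 of compound Q meets C14, H13···H14 is down to 2.04 Å. Crossing takes a barrier of 9.8 kcal/mol for compound Q. The end of compound Q lies at 0.7 kcal/mol against the start, which counts as level. A single transition state was found per molecule, and others may exist. Lay the drawings side by side and read the outer parts as well. These molecules differ in more than the groups beside the axis. P ends in its amine side chain and sulfonyl-linked pyridine, and Q in its acrylamide and indazole. Compound Q passes over a barrier 9.3 kcal/mol lower than that of compound P.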